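`CC(=O)[C:5]#[N+:3][O-:9].CO/[CH:8]=[CH:2]/C=O`

The forecaster's first thought, as I retell it to myself, was that the five reacting atoms would close a ring in a single act. The forecaster reasoned that the acetyl group should leave C5 hungry for electrons. It reasoned that the methoxy group on C8 should push density across the double bond toward C2, and that the formyl group on C2 should pull the same way. The forecaster concluded that C5 would seek out C2, and that O9 would close onto C8 once that carbon could carry some positive character next to the methoxy oxygen. From this it expected a rather short carbon-carbon contact at the saddle point and a clearly longer carbon-oxygen contact. For the barrier, the forecaster argued that both partners should be switched on by their carbonyl groups, and it expected a value at the easy end for this kind of ring closure. On the look of the saddle point, the forecaster judged that the short carbon-carbon distance should put it in the middle of the path, neither near the start nor near the end.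

Now I go through it myself, step by step. I fix the names before anything else: partner A is `CC(=O)[C:5]#[N+:3][O-:9]`, which bears N3, C5 and O9, and partner B is `CO/[CH:8]=[CH:2]/C=O`, which bears C2 and C8. I read the drawing. C5-C2 forms. O9-C8 forms. These two new bonds, with N3 between C5 and O9, make a ring of five atoms in the product. The acetyl group stays on C5, the formyl group on C2, the methoxy group on C8. That is all the drawing tells me. I move on to geometry.

I take the carbon-carbon contact. The optimised saddle point has C5-C2 measuring 2.18 Å at the transition state. The forecast of 2.12 Å for C5-C2 is 0.06 Å shorter than the calculated value and counts as a hit. I commit to that and go on.

Next the carbon-oxygen contact. The same structure shows O9-C8 measuring 2.32 Å. On this second distance, the forecast of 2.50 Å for O9-C8 is 0.18 Å longer than the calculated value.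

For reference I also want the end of the path. There the calculation finds C5-C2 measuring 1.52 Å at the product end of the path and O9-C8 measuring 1.45 Å.

Now, how high is the climb? I need a convention before I quote an energy: the level is ωB97M-V/def2-TZVP//B3LYP-D3(BJ)/def2-SVP in the gas phase and the energies are given in free energy (harmonic, 1 atm), unless something else is named; a barrier is counted from the complex of the two partners. With that fixed, the computed profile has a 19.9 kcal/mol barrier in free energy (harmonic, 1 atm) above the complex of the two partners at ωB97M-V/def2-TZVP//B3LYP-D3(BJ)/def2-SVP in the gas phase. As to the height, the blind forecast of 20.0 kcal/mol for the barrier in free energy (harmonic, 1 atm) above the complex of the two partners at ωB97M-V/def2-TZVP//B3LYP-D3(BJ)/def2-SVP in the gas phase lies 0.1 kcal/mol over the calculated value and counts as a hit.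

What lies on the other side? The ring product comes with a -31.2 kcal/mol reaction energy in free energy (harmonic, 1 atm) between the minima at the two ends of the path at ωB97M-V/def2-TZVP//B3LYP-D3(BJ)/def2-SVP in the gas phase.

The remaining question is where on the path the saddle point sits. Lengths alone do not tell me that, and I want bond orders. One note on their meaning: bond orders are Wiberg bond orders in the IAO basis and charges are IAO charges, at B3LYP-D3(BJ)/def2-SVP. For the carbon-carbon contact, C5-C2 has made 32% of its change in bond order at the transition state. For the carbon-oxygen contact, O9-C8 has made 22% of its change in bond order. I also take the mean: on average the two forming bonds stand at 27% of their change in bond order. That brings me to the position of the saddle point, and here the blind forecast that the transition state would be central does not hold: this is an early transition state.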